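Which bonds have to be made and broken in `C/[N:7]=[CH:2]/[CH:9]=[C:5](/c1cccc(Cl)c1)[CH3:6]>>C[NH:7]/[CH:2]=[CH:9]\[C:5](c1cccc(Cl)c1)=[CH2:6]`? H6-N7 has to form, and H6-C6 has to break.

As drawn, from left to right, this step is a [1,5] sigmatropic shift of hydrogen from a methyl group, cis to the imine carbon and facing the lone pair of nitrogen, to the nitrogen of a 1-azadiene, giving a dienamine.

What sits at the reacting atoms of the reactant? N7 bears a methyl group and is doubly bonded to C2, which carries one hydrogen. C2 is singly bonded to C9, which also carries one hydrogen and is doubly bonded to C5. C5 bears the methyl carbon C6, the carbon that holds H6, and a phenyl ring with a chlorine meta to the point of attachment.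

What is new in the product? N7 now bears the former H6, and C6 is a methylene end. C6-C5 rises to a double bond. C9-C2 rises to a double bond, with N7 and C5 cis across it. C5-C9 drops to a single bond, and C2-N7 drops to a single bond.

Barriers from the reactant at its lowest located minimum, in electronic energy, in the gas phase, on geometries optimised at B3LYP-D3(BJ)/def2-SVP.

This step's barrier reads 25.4 kcal/mol at B3LYP-D3(BJ)/def2-SVP and 29.5 kcal/mol at ωB97M-V/def2-TZVP, a move by +4.1 kcal/mol. The median move among 193 steps of its class computed alike is +4.1 kcal/mol; eight of ten moves range from +3.4 kcal/mol to +4.7 kcal/mol: this step lies inside that span. Take the barrier at B3LYP-D3(BJ)/def2-SVP of a next step computed alike and add the median of its class; the barrier at ωB97M-V/def2-TZVP should lie within 0.7 kcal/mol of that: no fewer than eight of ten counted steps lay within the allowance. For this step the sum of 25.4 kcal/mol and the median is 29.5 kcal/mol; the barrier at ωB97M-V/def2-TZVP is 29.5 kcal/mol, 0.0 kcal/mol away, within the allowance; without the median the distance is 4.1 kcal/mol. This step is one of the 193 steps counted.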